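Bonds to make and break in `C/[N:4]=[N+:9](\C)[N-:7]c1ccccc1Cl.Br[C:2]#[CH:3]>>C[N:4]1[N:9](C)[N:7](c2ccccc2Cl)[C:2](Br)=[CH:3]1`: N4-C3 and N7-C2 form, and nothing breaks outright.

Bookkeeping on the left side. One reactant is a chain of three nitrogens, N4, N9 and N7. N4 carries a methyl group and is double-bonded to N9. N9 carries another methyl group and the formal plus charge. N7 carries the formal minus charge and a phenyl ring with chlorine on the ring carbon next to the point of attachment. The other reactant is bromoacetylene: C2 bears the bromine, C3 bears the hydrogen, and a triple bond joins the two carbons.

The chain ends are N4 and N7, so each end takes one alkyne carbon. The pairing as drawn: N7, the nitrogen with the aryl ring, bonds to C2, the carbon with the bromine; N4, with its methyl group, bonds to C3, the carbon with the hydrogen.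

Now the right side. The product has a ring of five atoms, in the order N4, N9, N7, C2, C3, and the new bond from C3 closes it at N4. The three ring nitrogens stand in a row, each with three single bonds and no formal charge. N4 and N9 still carry their methyl groups, N7 its chlorinated aryl ring, C2 its bromine and C3 its hydrogen. The one double bond of that ring lies between C2 and C3. The aryl ring rides along on N7 with no bond changing in it.

This is a single step with one saddle point, and there the reacting atoms form a ring of five atoms. How high is that saddle point?

Energies are electronic, at B3LYP-D3(BJ)/def2-SVP; the barrier is counted from the complex of the two partners; each number in a solvent rests on single points at the gas-phase geometries and is set against the gas phase; 0.5 kcal/mol or less counts as about the same.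

For this addition the calculation gives a barrier of 17.5 kcal/mol in the gas phase.

In the conductor-like model acetonitrile raises the barrier by 1.0 kcal/mol and toluene raises it by 0.6 kcal/mol.

In SMD acetonitrile raises the barrier by 0.2 kcal/mol and toluene leaves it unchanged to the tenth of a kcal/mol: both count as about the same as in the gas phase.

The two continuum models part most for acetonitrile: SMD gives a barrier 0.8 kcal/mol lower than the conductor-like model.

Charges are IAO charges.

The labelled atoms are N4, N9 and N7 of the nitrogen chain and C2 and C3 of the alkyne; at them N4-C3 and N7-C2 form, N4-N9 drops to a single bond and C3-C2 drops to a double bond.

Signs aside, the labelled atoms bear 0.24 e less charge at the transition state than at the reactant end of the path.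

Take 100 steps computed alike whose labelled atoms bear over 0.10 e less charge, signs aside, at the transition state: acetonitrile in the conductor-like model lowers the barrier in 31 of them, leaves it about the same in 35 and raises it in 34; this step is among the 34 with the higher barrier; in SMD acetonitrile leaves this step's barrier about the same.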